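Here is what the forecaster looked at: `C/[N:1]=[CH:9]/[CH:7]([NH2:8])[CH:4](C)C>>[H]/[N:8]=[CH:7]/[CH:9]([NH:1]C)[CH:4](C)C`. At first sight the forecaster thought that two things would happen at once. You can read them off the drawing yourself. C4, the tertiary carbon of the isopropyl group, moves from C7 to C9, and H8 moves from N8 to N1. C4-C9 forms and C7-C4 breaks, N1-H8 forms and N8-H8 breaks, C7-N8 rises to a double bond and C9-N1 drops to a single bond.

What would all that cost? The forecaster reasoned that a shift of a saturated carbon in a neutral closed-shell molecule would need C4 bonded partly to both C7 and C9. It reasoned that no cationic or carbenic centre would be there to ease the shift. The hydrogen transfer would have to supply the electronic reorganization, and coupling the two motions in one transition state should be costly. From this the forecaster guessed a value for the barrier.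

And where on the path would the saddle point lie? The forecaster reasoned that both ends had the same pattern of bonds. The step should then be close to thermoneutral, and the transition state should sit centrally. At that point C4 should bridge C7 and C9 nearly symmetrically, and the breaking C7-C4 should be somewhat shorter than the forming C4-C9. The forecaster guessed a length for each.

Now to the calculation. Take the forming bond. The path ends with C4-C9 measuring 1.57 Å at the product end of the path, and the saddle point shows C4-C9 measuring 1.88 Å at the transition state. The forecast of 2.15 Å for C4-C9 came out 0.27 Å too long.

And the bond being broken? The path opens with C7-C4 measuring 1.56 Å at the reactant end of the path, and the saddle point has C7-C4 measuring 2.31 Å at the transition state. The forecast of 2.05 Å for C7-C4 came out 0.26 Å too short.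

Where is H8 at that moment? The path opens with N8-H8 measuring 1.02 Å at the reactant end of the path. At the saddle point you find N8-H8 measuring 1.06 Å at the transition state and N1-H8 measuring 1.81 Å.

Now you need a scale for the bonds, and here by bond order is meant the Wiberg bond order in the IAO basis, by charge the IAO charge, at B3LYP-D3(BJ)/def2-SVP. The two carbon-carbon contacts show a bond order of 0.52 for C4-C9 at the transition state and a bond order of 0.22 for C7-C4. Around the hydrogen you have a bond order of 0.74 for N8-H8 and a bond order of 0.14 for N1-H8. The two bonds between carbon and nitrogen carry a bond order of 1.50 for C7-N8 and a bond order of 1.37 for C9-N1.

Next, the two nitrogens. On the one giving up its hydrogen, the path opens with N8 with a charge of -0.56 e at the reactant end of the path, and the saddle point has N8 with a charge of -0.38 e at the transition state. On the one taking the hydrogen up, the path opens with N1 with a charge of -0.27 e at the reactant end of the path, and the saddle point has N1 with a charge of -0.53 e at the transition state.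

How far has each bond come? C7-C4 stands at 77% of its change in bond order, and C4-C9 stands at 56% of its change in bond order. N8-H8 stands at 18% of its change in bond order, and N1-H8 stands at 14% of its change in bond order. On average the four forming and breaking bonds stand at 41% of their change in bond order. The calculation adds a synchronicity of 0.59 at the transition state. As for the sequence, along the path C4-C9 lags behind C7-C4, and along the path the bonds change in one stage.

That leaves the place of the saddle point on the path. The blind forecast that the transition state would be central holds: this is a central transition state.

How high is that saddle point? Barriers are counted from the minimum at the reactant end of the path; unless something else is named they are given in electronic energy, in the gas phase, at ωB97M-V/def2-TZVP//B3LYP-D3(BJ)/def2-SVP. The barrier in electronic energy above the minimum at the reactant end of the path in the gas phase, always with the saddle point and the minima on both sides as optimised at B3LYP-D3(BJ)/def2-SVP, comes to 53.6 kcal/mol at B3LYP-D3(BJ)/def2-SVP, 57.7 kcal/mol at M06-2X/def2-TZVP and 58.5 kcal/mol at ωB97M-V/def2-TZVP. The blind forecast of 62.0 kcal/mol for the barrier in electronic energy above the minimum at the reactant end of the path at ωB97M-V/def2-TZVP//B3LYP-D3(BJ)/def2-SVP in the gas phase came out 3.5 kcal/mol too high.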